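What could the forecaster see? It had the structures, the bonds that change, the level and the medium, and it had no number from the calculation. The reaction as drawn is `C([NH+:4]([C@@:7](Oc1ccccc1)(OC(C)(C)C)[O-:10])CC(=O)N=C(N)N)C(N=C(N)N)=O.c1cc[nH:2][c:5](=[O:3])c1>>C(=NC(C[N:4]([C@@:7](OC(C)(C)C)([OH:10])Oc1ccccc1)CC(=O)N=C(N)N)=O)(N)N.c1c[n:2][c:5](cc1)[OH:3]`.

As drawn, the step is a proton relay via 2-pyridone which converts a zwitterionic tetrahedral adduct into the neutral form.

What can be read off the drawing? In the substrate, C7 bears the negatively charged O10 and the positively charged N4, and H4 is bonded to N4. In the pyridone, H2 is bonded to N2, and O3 is bonded to C5. Between the two sides, O10-H2 and H4-O3 form, while N4-H4 and N2-H2 break. What has to be known? The height of the barrier, and the lengths of these four bonds at the transition state.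

The forecaster reasoned that the charge-separated adduct was very poorly stabilised in the gas phase. It reasoned that neutralising the charges should release a great deal of energy. The forecaster thought the ammonium a strong acid and the alkoxide a far stronger base than the deprotonated pyridone nitrogen. It expected little reorganisation of the partners, and it judged the barrier to be mainly the cost of moving a proton along a short, strong contact. The forecaster expected the proton going to O10 to lead, and it pictured H2 as roughly shared but closer to N2.

What stands behind the numbers that answer this?

The neural network potential OrbMol v2 provided the energies and coordinates.

The scale is gas-phase electronic energy, from the reactant-side minimum; at the start of the path the molecules lie together as one complex.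

How do the two sides compare in energy? The step carries a reaction energy of 1.0 kcal/mol, between the path's two minima, with the products still together as one complex. At this level and between these minima, the forecast of a large release of energy did not hold. And the height of the saddle point? The calculation arrives at a 9.9 kcal/mol barrier. The blind forecast of 2.0 kcal/mol for the barrier ended up 7.9 kcal/mol too low. The start is one located arrangement of the partners, in one conformer, which need not be the lowest.

Now the geometry, picture by picture. What are the two bonds that must break like in the reactant? The computed structure has an N4-H4 length of 1.03 Å at the reactant end and N2-H2 at 1.04 Å at the path's reactant end. And the two that form, in the product? There the structure has O10-H2 at 0.99 Å at the product end of the path and H4-O3 at 0.99 Å at the path's end.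

What of H4 at the saddle? Its two contacts are N4-H4 at 1.20 Å in the transition structure and H4-O3 at 1.34 Å in the transition structure. Lengths alone leave open how much bonding each contact keeps, and a second measure is needed. The Wiberg bond orders were computed with GFN2-xTB. For H4 they give N4-H4 with a bond order of 0.55 in the transition state and H4-O3 with a bond order of 0.32. What of the carbon-oxygen bonds beside the relay? The calculation finds C7-O10 with a bond order of 1.08 and O3-C5 with a bond order of 1.31.

That leaves H2, the proton on which the forecast named lengths. On the oxygen side, the saddle point has O10-H2 at 1.05 Å at the saddle. The forecast of 1.30 Å for O10-H2 proved 0.25 Å too long. The same contact comes with O10-H2 with a bond order of 0.66. On the nitrogen side, the bonding that remains is N2-H2 with a bond order of 0.19. The distance there is N2-H2 at 1.54 Å at the transition state. The forecast of 1.20 Å for N2-H2 lay 0.34 Å too short. The potential imitates ωB97M-V in def2-TZVPD. To match DFT on steps of this kind, the energy of the saddle point was lowered by three tenths of a kcal/mol. Electronic energies contain no zero-point energy, and a hydrogen moves in this step.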